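`C[c:5]1[cH:8][cH:7]c(=O)o[cH:4]1.O=[N+]([O-])c1ccc([C:6]#[CH:9])cc1>>C[C:5]1=[CH:8][C@H:7]2C(=O)O[C@@H:4]1[C:6](c1ccc([N+](=O)[O-])cc1)=[CH:9]2`

`O=c1o[cH:4][c:5](C(F)(F)F)[cH:8][cH:7]1.O=[N+]([O-])c1ccc([C:6]#[CH:9])cc1>>O=C1O[C@H:4]2[C:5](C(F)(F)F)=[CH:8][C@@H:7]1[CH:9]=[C:6]2c1ccc([N+](=O)[O-])cc1`

The pair shown is made of two reactions of a single class: from left to right as drawn, a Diels-Alder reaction of a 2-pyrone with an alkyne each time.

Both the methyl member and the trifluoromethyl member start from the same alkyne, whose C6 carries a para-nitrophenyl ring and whose C9 carries a hydrogen. Each pairs it with a pyrone whose ring runs through C4, C5, C8 and C7, then the carbonyl carbon and the ring oxygen. These two separate molecules stand on the left-hand side of each reaction, and one bridged bicyclic lactone stands on the right-hand side. The lactone has two bonds that the left-hand side lacks: C7-C9 and C4-C6. C7, the ring carbon beside the carbonyl carbon, is now bonded to C9, and C4, the ring carbon beside the ring oxygen, is now bonded to C6, which holds the aryl ring. No connection between two atoms is gone, but the drawn bonds within each reactant change: C5-C4 drops to a single bond, C7-C8 drops to a single bond, C8-C5 rises to a double bond, and the triple bond C9-C6 becomes a double bond. The one group that is changed is the substituent on C5: a methyl group in the methyl member, a trifluoromethyl group in the trifluoromethyl member. On the left-hand side it stands on C5, an atom whose bonds change, directly next to C4, which gains the new bond to C6. On the right-hand side it stands on the same atom, now doubly bonded to C8. C7 lies further off, with C8 between it and C5.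

The same structures, those optimised at B3LYP-D3(BJ)/def2-SVP, are used at both levels; only the level changes; the reaction energies stay electronic and in the gas phase; for both members the reaction energy is taken between the separate, relaxed molecules of the two sides, right-hand side less left-hand side; a difference of 1.0 kcal/mol or less is too close to call; above that, the lower reaction energy is the more negative or less positive one. At M06-2X/def2-TZVP the methyl member shows a reaction energy of -35.9 kcal/mol, the trifluoromethyl member one of -34.8 kcal/mol; the difference comes to 1.1 kcal/mol, and the lower value belongs to the methyl member. For the reaction energy at ωB97M-V/def2-TZVP the calculation returns -41.0 kcal/mol for the methyl member and -40.0 kcal/mol for the trifluoromethyl member; the two differ by 1.0 kcal/mol: too close to call. The difference, the trifluoromethyl member's reaction energy less the methyl member's, is itself a reaction energy: that of a formal exchange, the trifluoromethyl member's reaction run forwards and the methyl member's run backwards. Between M06-2X/def2-TZVP and ωB97M-V/def2-TZVP the shifts in reaction energy are -5.1 kcal/mol for the methyl member, -5.2 kcal/mol for the trifluoromethyl member: the difference goes from +1.1 kcal/mol to +1.0 kcal/mol, a change of 0.1 kcal/mol. Within the class (533 counted pairs from 315 reactions), this change of level shifts a reaction energy by 4.8 kcal/mol and the difference within a pair by 0.5 kcal/mol, median sizes; in eight pairs out of ten the difference changes by at most 0.8 kcal/mol; 421 pairs can be ranked at M06-2X/def2-TZVP, and at ωB97M-V/def2-TZVP the ranking is unchanged in 389, reversed in none and lost, as too close, in 32; that count includes this pair. On a further pair from this class, take the difference as it stands at M06-2X/def2-TZVP and use that value at ωB97M-V/def2-TZVP: eight pairs out of ten stay within 0.8 kcal/mol; of the 421 ranked pairs the ranking survives in 389; one reaction energy alone shifts by 4.8 kcal/mol in the median, at least double the 0.5 kcal/mol of a difference; agreement between the two settings is counted; the accuracy of either level is a separate matter. The rule, applied to this pair, misses by 0.1 kcal/mol, within the 0.8 kcal/mol allowed; at M06-2X/def2-TZVP the lower reaction energy belongs to the methyl member; at ωB97M-V/def2-TZVP the call is too close.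

How often such an estimate holds was counted on some computed cases of the class; for further cases it may hold less often.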